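Which bonds change in the step `[Pd+:6](<-[OH:3][B-:2]([c:5]1cccs1)(O)O)([c:1]1c(nc(CCCC)[nH]1)C1=NO[C@@H](c2ccccc2)C1)<-[P:4](C1CCCCC1)(C1CCCCC1)C1CCCCC1>>[Pd:6](<-[P:4](C1CCCCC1)(C1CCCCC1)C1CCCCC1)(<-[OH:3][B:2](O)O)([c:5]1cccs1)[c:1]1c(C2C[C@H](c3ccccc3)ON=2)nc(CCCC)[nH]1`? Pd6-C5 forms and C5-B2 breaks. The step is a transmetalation from a bound boronate. On the metal sit C1, a carbon of an imidazole ring that carries a butyl chain and an isoxazoline ring with a phenyl group, and O3, which gives both electrons to Pd6. Pd6 carries tricyclohexylphosphine through P4. A neural network potential named OrbMol v2 yielded both geometries and energies. B2 holds O3, two further hydroxyl groups and the thienyl ring through C5. The drawing leaves it out, but C5 bridges B2 and Pd6 from the start. This is a single step of the cycle, from a complex treated as formed.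

The forecaster saw only this drawing and reasoned from its charges. The forecaster read the start as a zwitterion held together by the dative bond from O3, with C5 already loosely occupying the site opposite P4, and concluded that no ligand had to leave and no site had to open. The electron-rich thienyl group on a negatively charged boron made C5 strongly nucleophilic toward the cationic metal, and the forecaster pictured the ring tilting as C5 slid toward palladium and boron relaxed back toward planarity. A preformed contact and an activated group suggested a low barrier, with the large phosphine opposite the incoming carbon slowing only the final tightening. The step looked clearly downhill to the forecaster, as charge separation collapsed in the gas phase and a strong palladium-carbon bond formed, although the lost boron-carbon bond and the poor donor oxygen opposite C1 took back part of that gain. The saddle point was pictured as fairly early but not extreme, a ring of palladium, oxygen, boron and carbon.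

Now set that forecast beside the calculation. The potential aims to copy ωB97M-V in def2-TZVPD. Begin with the shape of the saddle point. At the top the four atoms on Pd6 pair off, C5 across from P4 and O3 across from C1. At the top Pd6-C5 stands at 2.14 Å; it is 2.35 Å at the outset and 2.03 Å at the finish. On the forming bond at the saddle point the forecaster offered 2.27 Å, which is 0.13 Å too long. Turn next to the departing carbon. C5-B2 goes from 1.65 Å at the outset to 2.00 Å at the top. The guess of 1.80 Å for the breaking bond at the transition state came out 0.20 Å too short. The sum of the three oxygen-boron-oxygen angles at B2 reads 343° at the top, against 331° at the outset and 360° at the finish. The rest of the frame reads as follows. At the top the angle C1-Pd6-C5 comes to 90°; it is 103° at the outset and 81° at the finish. The angle C1-Pd6-O3 reads 168° at the top, against 170° at the outset and 168° at the finish. Pd6-C1 keeps the value 1.96 Å from start to end.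

Energies come last. The scale is gas-phase electronic energy, from the starting form. The profile opens with a climb of 8.8 kcal/mol to the saddle point. A single starting conformer lies behind the barrier. On the barrier the forecaster offered 8.0 kcal/mol, which is 0.8 kcal/mol too low. The second minimum sits 5.8 kcal/mol below the first, and that leaves 14.6 kcal/mol for the reverse step. The guess for end minus start, -18.0 kcal/mol, lay 12.2 kcal/mol too low.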